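Two reactions, as drawn: `CC[C@@:6]1(c2ccccc2F)[CH2:8][C:2](=O)[O:3]1>>CC[C:6](c1ccccc1F)=[CH2:8].O=[C:2]=[O:3]` and `CC[C@@:6]1(c2cc(F)cc(F)c2)[CH2:8][C:2](=O)[O:3]1>>CC[C:6](c1cc(F)cc(F)c1)=[CH2:8].O=[C:2]=[O:3]`. Taken from left to right as drawn, the one reaction is a loss of carbon dioxide from a beta-lactone ([2+2] cycloreversion to an alkene) and so is the other.

The 2-fluorophenyl member and the 3,5-difluorophenyl member share the same core on the left-hand side: a four-membered ring of three carbons and one oxygen. In that ring, the oxygen O3 is bonded to the carbonyl carbon C2, C2 to the methylene carbon C8, C8 to C6, and C6 back to O3. C6 carries an ethyl group and an aryl group, so it has no hydrogen. Each left-hand side is one molecule, and each right-hand side is two: carbon dioxide, built from C2, O3 and the carbonyl oxygen, and an alkene built from C6 and C8 with their groups.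

For both members, the same changes separate the two sides. C8-C2 breaks and C6-O3 breaks, which opens the ring. C8-C6 rises to a double bond, and O3-C2 rises to a double bond.

The one group that is changed is the aryl group. The 2-fluorophenyl member has one fluorine, on a ring carbon next to the carbon bonded to C6. The 3,5-difluorophenyl member has two fluorines, each one carbon further round the ring from that position. On both sides of each reaction, this aryl group sits directly on C6, an atom whose bonds change, while its fluorines stand further off. On the right-hand side, it belongs to the alkene, and carbon dioxide is the same molecule for both members.

Reactants and products keep the structures optimised at B3LYP-D3(BJ)/def2-SVP, at whichever level their energy is computed; reaction energies are ranked with their signs, the more negative being the lower, and not ranked at 1.0 kcal/mol or less apart; gas phase and electronic energy are common to the four reaction energies; a reaction energy is, for both members, the difference between the separate, relaxed molecules of the two sides, left-hand side subtracted from right-hand side. At B3LYP-D3(BJ)/def2-SVP the reaction energy of the 2-fluorophenyl member is -5.9 kcal/mol and that of the 3,5-difluorophenyl member -7.7 kcal/mol; the difference comes to 1.8 kcal/mol, and the lower value belongs to the 3,5-difluorophenyl member. Taken at B3LYP-D3(BJ)/def2-TZVP, the reaction energy is -12.2 kcal/mol in the 2-fluorophenyl member's case and -13.8 kcal/mol in the 3,5-difluorophenyl member's; the difference comes to 1.6 kcal/mol, and the lower value belongs to the 3,5-difluorophenyl member. The difference, the 3,5-difluorophenyl member's reaction energy less the 2-fluorophenyl member's, is what a formal exchange would cost or give: the 3,5-difluorophenyl member's reaction forwards together with the 2-fluorophenyl member's backwards. From B3LYP-D3(BJ)/def2-SVP to B3LYP-D3(BJ)/def2-TZVP, -6.3 kcal/mol is the shift of the 2-fluorophenyl member's reaction energy and -6.1 kcal/mol that of the 3,5-difluorophenyl member's; that takes the difference from -1.8 kcal/mol to -1.6 kcal/mol: a change of 0.2 kcal/mol. Within the class (196 counted pairs from 106 reactions), signs aside, the median is 5.7 kcal/mol for a reaction energy's shift and 0.3 kcal/mol for a difference's change, and 0.6 kcal/mol bounds the change in eight pairs out of ten; a lower member is named at B3LYP-D3(BJ)/def2-SVP in 140 pairs; at B3LYP-D3(BJ)/def2-TZVP that member stays lower in 133, gives way in none, and the call is too close in 7; that count includes this pair. If the pair is a new one of this class, estimate the difference at B3LYP-D3(BJ)/def2-TZVP by the one at B3LYP-D3(BJ)/def2-SVP; eight times out of ten the two lie within 0.6 kcal/mol; the lower member stays the lower in 133 of 140 pairs that can be ranked; the 0.3 kcal/mol of a difference compares with 5.7 kcal/mol for a reaction energy on its own: at least double; what is measured is the change of level, not the error of either level. This pair's own difference changes by 0.2 kcal/mol between the two settings, within the rule's 0.6 kcal/mol; the 3,5-difluorophenyl member stays the lower member, at B3LYP-D3(BJ)/def2-SVP and at B3LYP-D3(BJ)/def2-TZVP.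

How often such an estimate holds was counted on some computed cases of the class; for further cases it may hold less often.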